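`CC[C:3](C)=[C:8]=O.FC(F)[CH:2]=[O:1]>>CC[C@@:3]1(C)[C:8](=O)[O:1][C@@H:2]1C(F)F`

`CC[C:3](C)=[C:8]=O.CCC[CH:2]=[O:1]>>CCC[C@H:2]1[C@:3](C)(CC)[C:8](=O)[O:1]1`

One class holds both reactions shown: taken from left to right as drawn, either one is a [2+2] cycloaddition of a ketene with a carbonyl compound to a beta-lactone.

One group separates the two drawings: the difluoromethyl member carries a difluoromethyl group on C2 where the propyl member carries a propyl group. On the left-hand side that group belongs to the aldehyde, attached directly to the carbonyl carbon C2, which is double-bonded to O1. The other molecule on the left-hand side is the same ketene in both members: C3 bears an ethyl and a methyl group and is double-bonded to C8. On the right-hand side each member has a single molecule, a four-membered ring. Going round that ring in the drawing, you read C3, C8, O1 and C2, and then back to C3. The new bonds are C3-C2 and C8-O1. C3-C8 drops to a single bond, and C2-O1 drops to a single bond; those two double bonds are gone from the right-hand side. The changed group sits on C2 on each side. C2 is an atom whose bonds change, so the group stands directly on a reacting atom, and in the ring it is attached next to O1 and C3.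

Lower means more negative or less positive, and a lower member is named only where the two differ by more than 1.0 kcal/mol; the structures of reactants and products were optimised once, at B3LYP-D3(BJ)/def2-SVP, and both levels use them; one definition serves both members: right-hand side less left-hand side, taken between the separate, relaxed molecules of the two sides; what is compared throughout is the electronic reaction energy in the gas phase.

The reaction energies at B3LYP-D3(BJ)/def2-SVP are -40.4 kcal/mol (the difluoromethyl member) and -34.3 kcal/mol (the propyl member); the two differ by 6.1 kcal/mol, with the difluoromethyl member the lower.

At ωB97M-V/def2-TZVP, -40.9 kcal/mol is computed as the reaction energy of the difluoromethyl member, -35.8 kcal/mol as that of the propyl member; the difference comes to 5.1 kcal/mol, and the lower value belongs to the difluoromethyl member.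

The difference, the propyl member's reaction energy less the difluoromethyl member's, is itself a reaction energy: that of a formal exchange, the propyl member's reaction run forwards and the difluoromethyl member's run backwards.

On going from B3LYP-D3(BJ)/def2-SVP to ωB97M-V/def2-TZVP the reaction energy of the difluoromethyl member shifts by -0.5 kcal/mol, the one of the propyl member by -1.5 kcal/mol; with its sign, the difference is +6.1 kcal/mol before and +5.1 kcal/mol after the change, 1.0 kcal/mol apart.

For this class the count runs over 461 pairs, which draw on 357 reactions: the median sizes are 0.8 kcal/mol for the shift of a reaction energy and 0.4 kcal/mol for the change of a difference; in eight pairs out of ten the change stays at 0.9 kcal/mol or less; a lower member can be named at B3LYP-D3(BJ)/def2-SVP in 393 pairs: at ωB97M-V/def2-TZVP the same member is lower in 382, the other in none, and the call is too close in 11; that count includes this pair.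

Given a further pair from this class, the difference at B3LYP-D3(BJ)/def2-SVP is kept as the estimate at ωB97M-V/def2-TZVP, with 0.9 kcal/mol either way covering eight cases out of ten; the lower member stays the lower in 382 of 393 pairs that can be ranked; the 0.4 kcal/mol of a difference compares with 0.8 kcal/mol for a reaction energy on its own: at least double; the accuracy of either level is not what these counts test.

For this pair the rule is off by 1.0 kcal/mol, a miss outside the 0.9 kcal/mol that covers eight pairs in ten; the ranking is the same both times: the difluoromethyl member lies lower at B3LYP-D3(BJ)/def2-SVP and at ωB97M-V/def2-TZVP.

How often such an estimate holds was counted on some computed cases of the class; for further cases it may hold less often.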